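`[F:2][C:5][Cl:9].C[Si](C)(C)C[SiH3:6]`

Student: What happens to the bonds at C5 and Si6 in this step, and how high does the path climb?

Tutor: Let us take it slowly and begin with the drawing, `[F:2][C:5][Cl:9].C[Si](C)(C)C[SiH3:6]>>C[Si](C)(C)C[SiH2:6][C@@H:5]([F:2])[Cl:9]`. On the left stands the carbon C5, which carries two atoms, the fluorine F2 and the chlorine Cl9. Its partner holds the silicon Si6, and Si6 carries three hydrogens, one of them named H6, along with a methylene group. That methylene group leads on to a second silicon, which bears three methyl groups. The methylene carbon thus lies between the two silicon atoms. On the right, C5 carries F2, Cl9, the former H6 and Si6, four groups in all, while Si6 keeps its two other hydrogens and its methylene group. In the drawing, F2 and Cl9 stay bonded to C5 on both sides.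

As drawn, from left to right, this step is an insertion of a singlet carbene into the Si-H bond of a hydrosilane.

Now read the two sides against each other to find the bonds that change. C5-Si6 is a new bond, C5-H6 is a new bond, and Si6-H6 is lost. So two bonds form and one breaks, and H6 moves from Si6 to C5. The drawing leaves two things open, and our walk along the path will come to both: where the transition state lies, and how high it stands.

Two conventions come in here. By bond order is meant the Wiberg bond order in the IAO basis. What follows is electronic energy at B3LYP-D3(BJ)/def2-SVP in the gas phase, with each barrier counted from the complex of the two partners, wherever nothing else is named. Along the path the bonds change in one stage.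

How long are C5-Si6, C5-H6 and Si6-H6 on the climb? 24% of the way along the stretch of the path in which the bonds change, the electronic energy at B3LYP-D3(BJ)/def2-SVP in the gas phase lies 3.6 kcal/mol above the complex of the two partners; C5-Si6 measures 3.10 Å (bond order 0.11), C5-H6 measures 1.87 Å (0.14), Si6-H6 measures 1.51 Å (0.80).

Now take H6 again, with its bonds to Si6 and C5. 75% of the way along that stretch, the energy lies at 6.6 kcal/mol; C5-Si6 measures 2.70 Å (bond order 0.38), C5-H6 measures 1.30 Å (0.55), Si6-H6 measures 1.66 Å (0.39). The point at 75% of that stretch is not the path's end: its energy stands 74.9 kcal/mol above the minimum at the product end of the path. The step has a reaction energy that comes to -68.3 kcal/mol between the minima at the two ends of the path, in electronic energy at B3LYP-D3(BJ)/def2-SVP in the gas phase.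

Where does the transition state lie? The transition state comes at 84% of the stretch of the path in which the bonds change.

How far have the three bonds come there? The three forming and breaking bonds have made 74% of their change in bond order at the transition state, on average: by that measure (under 40% early, over 60% late) it is late; where it lies on the way, in per cent of the stretch, is another measure.

And how high does the transition state stand? The calculation gives a 7.5 kcal/mol barrier above the complex of the two partners, in electronic energy at B3LYP-D3(BJ)/def2-SVP in the gas phase, and right beside it stands an 11.5 kcal/mol barrier above the complex of the two partners, in electronic energy at ωB97M-V/def2-TZVP//B3LYP-D3(BJ)/def2-SVP in the gas phase.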